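Question: how high is the barrier of the step below at each of four levels of theory, and how far does each number stand from the one at the level of the geometry?

The step is `FC(F)[CH2:4][OH:9].C/[N:8]=[CH:5]/C1OCCO1>>FC(F)[CH:4]=[O:9].C[NH:8][CH2:5]C1OCCO1`. On the left, C4 carries a difluoromethyl group, the oxygen O9 and two hydrogens, one of them H4, and O9 carries H9. In the other molecule, N8 carries a methyl group and is doubly bonded to C5. C5 carries one hydrogen and a five-membered ring with two oxygens, joined through the ring carbon that stands between those oxygens. Comparing the two sides, H4-C5 forms, H9-N8 forms, H4-C4 breaks and O9-H9 breaks. C4-O9 rises to a double bond and C5-N8 drops to a single bond. On the right stand an aldehyde that keeps the difluoromethyl group and a secondary amine that keeps the methyl group and the ring.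

The step drawn here, read from left to right, is an uncatalysed transfer of two hydrogens from an alcohol to an imine.

The saddle point and the minima on both sides were optimised at B3LYP-D3(BJ)/def2-SVP, and every other level named below is a single point on those geometries. What barrier and what reaction energy does this level give? What do the other levels give, and by how much does each barrier differ from the first?

The level is B3LYP-D3(BJ)/def2-SVP in the gas phase, the energies are given in electronic energy and a barrier is counted from the separated molecules, unless something else is named. For the saddle point, the calculation finds a barrier that comes to 15.2 kcal/mol above the separated molecules, in electronic energy at B3LYP-D3(BJ)/def2-SVP in the gas phase. Between the two sides stands a reaction energy that comes to -1.0 kcal/mol between the separate, relaxed molecules of the two sides, in electronic energy at B3LYP-D3(BJ)/def2-SVP in the gas phase.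

Two further levels share a functional and differ in basis set. Taking M06-2X/6-31G(d) to begin with, the saddle point stands at a barrier that comes to 23.5 kcal/mol above the separated molecules, in electronic energy at M06-2X/6-31G(d)//B3LYP-D3(BJ)/def2-SVP in the gas phase. The two sides are separated by a reaction energy that comes to -0.5 kcal/mol between the separate, relaxed molecules of the two sides, in electronic energy at M06-2X/6-31G(d)//B3LYP-D3(BJ)/def2-SVP in the gas phase. From B3LYP-D3(BJ)/def2-SVP to M06-2X/6-31G(d)//B3LYP-D3(BJ)/def2-SVP the barrier, counted from the separated molecules, rises by 8.3 kcal/mol; both barriers are in electronic energy in the gas phase.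

What does the other basis set give? The saddle point now stands at a barrier that comes to 27.3 kcal/mol above the separated molecules, in electronic energy at M06-2X/6-311+G(d,p)//B3LYP-D3(BJ)/def2-SVP in the gas phase. For the two sides the figure is a reaction energy that comes to 2.4 kcal/mol between the separate, relaxed molecules of the two sides, in electronic energy at M06-2X/6-311+G(d,p)//B3LYP-D3(BJ)/def2-SVP in the gas phase. From B3LYP-D3(BJ)/def2-SVP to M06-2X/6-311+G(d,p)//B3LYP-D3(BJ)/def2-SVP the barrier, counted from the separated molecules, rises by 12.1 kcal/mol; both barriers are in electronic energy in the gas phase.

The fourth level has a functional and a basis set of its own. Here the calculation has a barrier that comes to 21.4 kcal/mol above the separated molecules, in electronic energy at PBE0-D3(BJ)/def2-TZVP//B3LYP-D3(BJ)/def2-SVP in the gas phase. Across the step stands a reaction energy that comes to 1.6 kcal/mol between the separate, relaxed molecules of the two sides, in electronic energy at PBE0-D3(BJ)/def2-TZVP//B3LYP-D3(BJ)/def2-SVP in the gas phase. From B3LYP-D3(BJ)/def2-SVP to PBE0-D3(BJ)/def2-TZVP//B3LYP-D3(BJ)/def2-SVP the barrier, counted from the separated molecules, rises by 6.2 kcal/mol; both barriers are in electronic energy in the gas phase.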